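Let us put the step on the board: `Cl[C:3]1=[CH:2]C[CH:7]=[CH:5]1.c1coc(C[CH:4]=[O:1])n1>>Cl[C:3]1=[CH:5][C@@H:7]2C[C@H:2]1[C@H:4](Cc1ncco1)[O:1]2`. The chlorine sits on C3, and C3 is bonded to C2 and C5 in a five-membered carbon ring. C2 and C7, the two ring carbons that must take new bonds, are both joined to the ring's methylene group. On the other molecule the aldehyde carbon C4 carries a methylene arm, and that arm ends in a five-membered ring holding oxygen and nitrogen. O1 is the aldehyde oxygen. Two bonds must form, C2-C4 and C7-O1. C4-O1 drops to a single bond, C2-C3 drops to a single bond, C5-C7 drops to a single bond, and C3-C5 rises to a double bond. At the transition state the reacting atoms form a ring of six atoms, in the endo arrangement.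

The step drawn here, read from left to right, is a hetero-Diels-Alder reaction of a diene with a heterodienophile.

What would a forecaster make of this from the structures alone? The forecaster reasoned that a carbonyl group would be a poor partner for a diene. It expected the strong carbonyl pi bond to be costly to break. It reasoned that the new carbon-oxygen bond would be relatively weak. The forecaster judged that the arm and its distant ring would give the carbonyl little activation. The chlorine was thought to perturb the diene only slightly. For the reaction energy, the forecaster reasoned that trading two pi bonds for two sigma bonds would release energy. It expected a smaller release than in an all-carbon case because the lost carbonyl pi bond should be strong.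

Now we fix what we mean by a number: unless the sentence names something else, read every energy as electronic energy at ωB97M-V/def2-TZVP on geometries from B3LYP-D3(BJ)/def2-SVP in the gas phase and every barrier as measured from the separated molecules. How high is the climb, then? The calculation finds a 15.6 kcal/mol barrier in electronic energy above the separated molecules at ωB97M-V/def2-TZVP//B3LYP-D3(BJ)/def2-SVP in the gas phase. The blind forecast of 27.0 kcal/mol for the barrier in electronic energy above the separated molecules at ωB97M-V/def2-TZVP//B3LYP-D3(BJ)/def2-SVP in the gas phase turned out 11.4 kcal/mol too high.

That is the bare electronic energy, and we can walk through the other kinds. Zero-point energy is the vibrational energy that a molecule keeps even in its lowest vibrational state. Next on the board comes an 18.0 kcal/mol barrier in electronic energy with zero-point energy above the separated molecules at ωB97M-V/def2-TZVP//B3LYP-D3(BJ)/def2-SVP in the gas phase. Enthalpy brings us to a 17.2 kcal/mol barrier in enthalpy above the separated molecules at ωB97M-V/def2-TZVP//B3LYP-D3(BJ)/def2-SVP in the gas phase. For free energy we write down a 31.6 kcal/mol barrier in free energy (harmonic, 1 atm) above the separated molecules at ωB97M-V/def2-TZVP//B3LYP-D3(BJ)/def2-SVP in the gas phase. Treating the low modes differently, we have a 32.4 kcal/mol barrier in free energy (low modes after Grimme, 1 atm) above the separated molecules at ωB97M-V/def2-TZVP//B3LYP-D3(BJ)/def2-SVP in the gas phase. Changing the standard state, we reach a 29.7 kcal/mol barrier in free energy (harmonic, 1 M) above the separated molecules at ωB97M-V/def2-TZVP//B3LYP-D3(BJ)/def2-SVP in the gas phase. The same change with the low modes treated after Grimme brings us to a 30.5 kcal/mol barrier in free energy (low modes after Grimme, 1 M) above the separated molecules at ωB97M-V/def2-TZVP//B3LYP-D3(BJ)/def2-SVP in the gas phase.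

So far our zero has been the separated molecules. The two partners can also stand together as a complex at the reactant end of the path, and that minimum is a starting point of its own. From that complex we count a 22.7 kcal/mol barrier in electronic energy above the complex of the two partners at ωB97M-V/def2-TZVP//B3LYP-D3(BJ)/def2-SVP in the gas phase. From the same complex we also count a 26.4 kcal/mol barrier in free energy (harmonic, 1 M) above the complex of the two partners at ωB97M-V/def2-TZVP//B3LYP-D3(BJ)/def2-SVP in the gas phase.

Where does the step lead? The step has a -15.9 kcal/mol reaction energy in electronic energy between the separate, relaxed molecules of the two sides at ωB97M-V/def2-TZVP//B3LYP-D3(BJ)/def2-SVP in the gas phase. The blind forecast of -13.0 kcal/mol for the reaction energy in electronic energy between the separate, relaxed molecules of the two sides at ωB97M-V/def2-TZVP//B3LYP-D3(BJ)/def2-SVP in the gas phase turned out 2.9 kcal/mol too high. The path has a -8.8 kcal/mol reaction energy in electronic energy between the minima at the two ends of the path at ωB97M-V/def2-TZVP//B3LYP-D3(BJ)/def2-SVP in the gas phase. The same path has a -4.6 kcal/mol reaction energy in electronic energy between the minima at the two ends of the path at B3LYP-D3(BJ)/def2-SVP in the gas phase.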